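`c1cc([C@@H:6]2[CH:1]=[CH:9][CH2:2][N:3]=[N:5]2)ccn1`

C6-N5 and C2-N3 are the two bonds that have to break, and nothing new has to be joined: atoms already bonded to each other change their bond order. C6-C1 rises to a double bond, C9-C2 rises to a double bond, C1-C9 drops to a single bond, and N3-N5 rises to a triple bond. The starting material is `[CH:9]1=[CH:1][C@@H:6](c2ccncc2)[N:5]=[N:3][CH2:2]1`, a six-membered ring made of C6, C1, C9, C2, N3 and N5, with a pyridine ring on C6. C6 and C2 are the two ring carbons that carry the nitrogens, and C1 and C9 lie between them on the other side of the ring. What comes out is the diene `[CH2:2]=[CH:9]/[CH:1]=[CH:6]/c1ccncc1`, which keeps the pyridine ring on C6, and the nitrogen molecule `N#N`.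

As someone who might want to make this ring, I have two plain questions. How high is the barrier to losing nitrogen, and how much energy does the step give off? A barrier in a paper is always a barrier at some level, which brings a third question: how far does the number differ from one level to the next, and in which direction?

The saddle point and the minima on both sides were optimised at B3LYP-D3(BJ)/def2-SVP in gas phase. Every other level here is a single-point energy on those structures. Unless something else is named, an energy here is an electronic energy at B3LYP-D3(BJ)/def2-SVP in the gas phase, and a barrier is counted from the reactant at its lowest located minimum. For the loss of nitrogen, the calculation gives a barrier in electronic energy above the reactant at its lowest located minimum at B3LYP-D3(BJ)/def2-SVP in the gas phase that comes to 5.9 kcal/mol. The step as a whole comes with a -37.9 kcal/mol reaction energy in electronic energy between the separate, relaxed molecules of the two sides at B3LYP-D3(BJ)/def2-SVP in the gas phase.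

The next level keeps the basis set and changes the functional. What does that do to the saddle point? Here the step has a barrier in electronic energy above the reactant at its lowest located minimum at B3LYP/def2-SVP//B3LYP-D3(BJ)/def2-SVP in the gas phase that comes to 5.7 kcal/mol. Across the whole step there is a -43.0 kcal/mol reaction energy in electronic energy between the separate, relaxed molecules of the two sides at B3LYP/def2-SVP//B3LYP-D3(BJ)/def2-SVP in the gas phase. Going from B3LYP-D3(BJ)/def2-SVP to B3LYP/def2-SVP//B3LYP-D3(BJ)/def2-SVP, in electronic energy in the gas phase, moves the barrier, counted from the reactant at its lowest located minimum, by 0.2 kcal/mol, which counts as about the same.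

Now the functional of the geometry stays and the basis set changes. How high does the saddle point stand with that basis set? The computed step has a barrier in electronic energy above the reactant at its lowest located minimum at B3LYP-D3(BJ)/def2-TZVP//B3LYP-D3(BJ)/def2-SVP in the gas phase that comes to 4.1 kcal/mol. The overall change is a -43.9 kcal/mol reaction energy in electronic energy between the separate, relaxed molecules of the two sides at B3LYP-D3(BJ)/def2-TZVP//B3LYP-D3(BJ)/def2-SVP in the gas phase. Going from B3LYP-D3(BJ)/def2-SVP to B3LYP-D3(BJ)/def2-TZVP//B3LYP-D3(BJ)/def2-SVP, in electronic energy in the gas phase, lowers the barrier, counted from the reactant at its lowest located minimum, by 1.8 kcal/mol.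

The last level changes both functional and basis set. What does this combination give for the same saddle point? The step now carries a barrier in electronic energy above the reactant at its lowest located minimum at M06-2X/6-311+G(d,p)//B3LYP-D3(BJ)/def2-SVP in the gas phase that comes to 8.8 kcal/mol. From starting ring to products there is a -40.2 kcal/mol reaction energy in electronic energy between the separate, relaxed molecules of the two sides at M06-2X/6-311+G(d,p)//B3LYP-D3(BJ)/def2-SVP in the gas phase. Going from B3LYP-D3(BJ)/def2-SVP to M06-2X/6-311+G(d,p)//B3LYP-D3(BJ)/def2-SVP, in electronic energy in the gas phase, raises the barrier, counted from the reactant at its lowest located minimum, by 2.9 kcal/mol.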